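Bonds to make and break, by atom label, all read off the reaction as drawn: `C/[CH:6]=[N+:3](/C)[O-:8].FC(F)(F)[C:5](C(F)(F)F)=[O:2]>>C[C@@H:6]1[N:3](C)[O:8][C:5](C(F)(F)F)(C(F)(F)F)[O:2]1`. As drawn, from left to right, this step is a 1,3-dipolar cycloaddition of a nitrone to a carbonyl group. Two bonds form: C6-O2 and O8-C5. Each one joins an atom of one molecule to an atom of the other. No bond is lost outright on the product side; C6-N3 drops to a single bond, and O2-C5 drops to a single bond.

Left molecule, the nitrone: C6 carries a methyl group and one hydrogen and is double-bonded to N3. N3 has the formal positive charge, bears its own methyl group and is singly bonded to O8, which has the formal negative charge. Right molecule, a ketone: C5 carries two trifluoromethyl groups and is double-bonded to O2. On this side of the arrow, C6 and C5 each have three neighbours.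

Product side: one neutral molecule, a five-membered ring running C6, N3, O8, C5, O2 and back to C6. Both formal charges are gone, and N3 is now a neutral ring nitrogen bearing its methyl group. C6 has four different neighbours (methyl group, hydrogen, N3 and O2) and is a stereocentre, drawn in one configuration. It is a ring carbon between a nitrogen and an oxygen. C5 has four neighbours too: its two trifluoromethyl groups and the ring oxygens O8 and O2.

Reaction energies are differences between the separate, relaxed molecules of the two sides; all energies are electronic energies in the gas phase; one set of geometries, optimised at B3LYP-D3(BJ)/def2-SVP, serves both levels. From B3LYP-D3(BJ)/def2-SVP to B3LYP-D3(BJ)/def2-TZVP this step's reaction energy goes from -28.0 kcal/mol to -18.5 kcal/mol: a shift of +9.5 kcal/mol. For this class (36 counted steps), shifts run from +5.9 kcal/mol to +9.0 kcal/mol in eight cases of ten, with a median of +7.9 kcal/mol; this step is among those counted and lies over that span. Given a further step of the class, its reaction energy at B3LYP-D3(BJ)/def2-SVP plus 7.9 kcal/mol stands for the one at B3LYP-D3(BJ)/def2-TZVP, usually to within 2.0 kcal/mol, as far as that span reaches from the median; that margin is on the change of level alone. This step by the rule: -28.0 kcal/mol plus 7.9 kcal/mol comes to -20.1 kcal/mol; the value computed at B3LYP-D3(BJ)/def2-TZVP is -18.5 kcal/mol; the difference, 1.6 kcal/mol, is inside the margin; a step beyond the span's end nearer the median can still lie inside the margin, which is the span's longer side.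

How often such an estimate holds was counted on some computed cases of the class; for further cases it may hold less often.

For steps of this kind the more reliable ωB97M-V/def2-TZVP puts the reaction energy about 12 kcal/mol lower than B3LYP-D3(BJ)/def2-TZVP does, which would make it about -30 kcal/mol for this step.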